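`[H]/N=[CH:2]\[N:5](N)[C:7](O)=[C:4]=C`

One bond has to be made, C4-C2, and one has to be broken, C2-N5, in the reaction `[H]/N=[CH:2]\[N:5](N)[C:7](O)=[C:4]=C>>[H]/N=[CH:2]\[C:4](=C)/[C:7](O)=[N:5]/N`. A class means here the same pattern of bonds that form, break or change their order, between the same elements; its members are steps of two public data sets, computed anew. The reactant is an open chain built around the nitrogen N5, which carries three groups: an amino group, the carbon C2 and the carbon C7. C2 bears one hydrogen and a double bond to an imine nitrogen, and that nitrogen bears a hydrogen of its own. C7 bears a hydroxyl group and a double bond to C4. C4 bears no hydrogen, and its other double bond goes to a terminal methylene carbon, so C7, C4 and the methylene carbon make up an allene unit. N5, C7 and C4 form a chain of three atoms, with C2 attached at the N5 end. The imine unit, C2 with its hydrogen and its nitrogen, changes its point of attachment from N5 to C4, and the unit itself is drawn alike on both sides of the arrow. At the saddle point the reacting atoms C2, N5, C7 and C4 form a ring of four atoms. C2-N5 breaks and C4-C2 forms in the same step. C7-N5 rises to a double bond, and C7-C4 drops to a single bond. In the product, C4 bears the imine carbon C2, the carbon C7 and its double bond to the methylene carbon. C7 retains its hydroxyl group, and N5 retains its amino group and now has C7 as its one carbon neighbour. On geometries from B3LYP-D3(BJ)/def2-SVP throughout: electronic energies in the gas phase, with barriers from the minimum at the reactant end of the path. At M06-2X/def2-TZVP this step's barrier is 41.1 kcal/mol, at ωB97M-V/def2-TZVP 40.1 kcal/mol: a move by -1.0 kcal/mol. In its class, 196 steps computed alike, the same change comes to -1.6 kcal/mol in the median and to between -2.2 kcal/mol and 0.0 kcal/mol in eight of ten: this step lies inside that span. For a next step of this class computed alike: add the class's median to the barrier at M06-2X/def2-TZVP and allow for 1.6 kcal/mol: in eight of ten or more of these steps the sum lay that near the barrier at ωB97M-V/def2-TZVP. On this step itself 41.1 kcal/mol with the median added gives 39.5 kcal/mol, 0.6 kcal/mol from the 40.1 kcal/mol at ωB97M-V/def2-TZVP: within that allowance; without the median added the miss is 1.0 kcal/mol; this step is one of the 196 steps counted.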